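The question is how high the barrier of the step below lies, and how that number moves with the kind of energy and the level of theory. The step is drawn as `C/[CH:6]=[CH:7]\[CH:2]=[CH2:1].CC(=O)OC[CH:8]=[O:3]>>CC(=O)OC[C@H:8]1[C@@H:6](C)[CH:7]=[CH:2][CH2:1][O:3]1`. On the diene, C6 carries a methyl group and is bonded to C7, while C1 is a methylene end attached to C2. On the other partner, the aldehyde carbon C8 carries the acetoxymethyl group, and the aldehyde oxygen is O3. The product keeps the acetoxymethyl group on C8 and the methyl group on C6, in a ring of six atoms that contains O3.

Two bonds form, C6-C8 and C1-O3. C7-C2 rises to a double bond, while C6-C7, C2-C1 and C8-O3 each drop to a single bond. The step drawn here, read from left to right, is a hetero-Diels-Alder reaction of a diene with a heterodienophile. The transition state is exo, with the acetoxymethyl group as the reference group, and its reacting atoms form a ring of six atoms.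

How high does this saddle point lie? What does each kind of energy make of it, and what does each level make of it?

The level is ωB97M-V/def2-TZVP//B3LYP-D3(BJ)/def2-SVP in the gas phase, the energies are given in electronic energy and a barrier is counted from the separated molecules, unless something else is named. On that convention the calculation finds a barrier of 30.1 kcal/mol in electronic energy above the separated molecules at ωB97M-V/def2-TZVP//B3LYP-D3(BJ)/def2-SVP in the gas phase.

Zero-point energy is the energy of vibration that a molecule retains even in its lowest vibrational state. Brought into the count, it gives a barrier of 32.7 kcal/mol in electronic energy with zero-point energy above the separated molecules at ωB97M-V/def2-TZVP//B3LYP-D3(BJ)/def2-SVP in the gas phase. Seen from the level of the geometries, at B3LYP-D3(BJ)/def2-SVP in the gas phase, electronic energy with zero-point energy in place of electronic energy raises the barrier, counted from the separated molecules, by 2.6 kcal/mol. Next comes a barrier of 31.6 kcal/mol in enthalpy above the separated molecules at ωB97M-V/def2-TZVP//B3LYP-D3(BJ)/def2-SVP in the gas phase. Free energy opens with a barrier of 46.5 kcal/mol in free energy (harmonic, 1 atm) above the separated molecules at ωB97M-V/def2-TZVP//B3LYP-D3(BJ)/def2-SVP in the gas phase. A separate treatment of the low modes turns this into a barrier of 47.1 kcal/mol in free energy (low modes after Grimme, 1 atm) above the separated molecules at ωB97M-V/def2-TZVP//B3LYP-D3(BJ)/def2-SVP in the gas phase. The standard state is the remaining change, and the harmonic treatment then arrives at a barrier of 44.6 kcal/mol in free energy (harmonic, 1 M) above the separated molecules at ωB97M-V/def2-TZVP//B3LYP-D3(BJ)/def2-SVP in the gas phase. With the low modes treated separately as well, the step shows a barrier of 45.2 kcal/mol in free energy (low modes after Grimme, 1 M) above the separated molecules at ωB97M-V/def2-TZVP//B3LYP-D3(BJ)/def2-SVP in the gas phase. Seen again from the level of the geometries, at B3LYP-D3(BJ)/def2-SVP in the gas phase, free energy (harmonic, 1 M) in place of electronic energy raises the barrier, counted from the separated molecules, by 14.5 kcal/mol.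

The same geometries can also be taken to other levels. The barrier in electronic energy above the separated molecules in the gas phase, always with the saddle point and the minima on both sides as optimised at B3LYP-D3(BJ)/def2-SVP, comes to 24.2 kcal/mol at B3LYP-D3(BJ)/def2-SVP, 23.1 kcal/mol at B3LYP-D3(BJ)/6-31G(d), 28.2 kcal/mol at B3LYP-D3(BJ)/def2-TZVP, 31.5 kcal/mol at ωB97X-D/def2-TZVP and 30.1 kcal/mol at ωB97M-V/def2-TZVP. Taken one at a time, the comparisons begin with this one: in electronic energy in the gas phase, the change from B3LYP-D3(BJ)/def2-SVP to B3LYP-D3(BJ)/6-31G(d)//B3LYP-D3(BJ)/def2-SVP lowers the barrier, counted from the separated molecules, by 1.1 kcal/mol. Next, in electronic energy in the gas phase, the change from B3LYP-D3(BJ)/def2-SVP to B3LYP-D3(BJ)/def2-TZVP//B3LYP-D3(BJ)/def2-SVP raises the barrier, counted from the separated molecules, by 4.0 kcal/mol. Finally, in electronic energy in the gas phase, the change from B3LYP-D3(BJ)/def2-SVP to ωB97X-D/def2-TZVP//B3LYP-D3(BJ)/def2-SVP raises the barrier, counted from the separated molecules, by 7.3 kcal/mol.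

Where does the step lead? The step ends with a reaction energy that comes to -22.4 kcal/mol in electronic energy between the minima at the two ends of the path at B3LYP-D3(BJ)/def2-SVP in the gas phase. The path has a reaction energy that comes to -25.0 kcal/mol in electronic energy between the minima at the two ends of the path at ωB97M-V/def2-TZVP//B3LYP-D3(BJ)/def2-SVP in the gas phase.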